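Two bonds have to be made in `c1ccc([CH:3]=[N+:9]=[N-:2])cc1.C1CC1[C:1]#[CH:4]>>c1ccc([C@H:3]2[N:9]=[N:2][CH:4]=[C:1]2C2CC2)cc1`: C3-C1 and N2-C4. No bond breaks outright. On the left, C3 carries the phenyl ring and one hydrogen and is double-bonded to N9, which bears the formal positive charge. N9 is double-bonded in turn to N2, which bears the formal negative charge. In the alkyne, C1 carries the cyclopropyl ring, C4 carries the terminal hydrogen, and a triple bond joins the two.

The new bond C3-C1 joins the carbon that bears the phenyl ring to the carbon that bears the cyclopropyl ring. The new bond N2-C4 joins the terminal nitrogen to the terminal carbon of the alkyne. The chain C3, N9, N2 thus reacts through its two ends, and the alkyne through the two carbons of its triple bond.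

On the right, C3, N9, N2, C4 and C1 make up a five-membered ring. C3 keeps its phenyl ring and its hydrogen, and C1 keeps the cyclopropyl ring. C3-N9 drops to a single bond. C1-C4 is a double bond in the ring, where it was a triple bond in the alkyne. Neither nitrogen bears a formal charge on the right.

The step drawn here, read from left to right, is a 1,3-dipolar cycloaddition of a diazo compound to an alkyne.

The path comes next, and its energies need a convention. Unless the sentence names something else, read every energy as electronic energy at B3LYP-D3(BJ)/def2-SVP in the gas phase and every barrier as measured from the complex of the two partners. By bond order is meant the Wiberg bond order in the IAO basis, by charge the IAO charge. Along the path the bonds change in one stage.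

Where on the path does the transition state lie? The transition state is reached at 33% of the stretch of the path in which the bonds change. Judged by how far the bond changes have come at the transition state, 28% on average (under 40% early, over 60% late), the transition state is early; the per cent of the stretch says where it lies on the way, which is another measure.

How high does that transition state stand? The calculation arrives at a barrier that comes to 19.9 kcal/mol above the complex of the two partners, in electronic energy at B3LYP-D3(BJ)/def2-SVP in the gas phase. Beside it stands a barrier that comes to 22.1 kcal/mol above the complex of the two partners, in electronic energy at ωB97M-V/def2-TZVP//B3LYP-D3(BJ)/def2-SVP in the gas phase.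

How far have C3-C1 and N2-C4 come beyond the transition state? At 51% of the stretch of the path in which the bonds change, the electronic energy at B3LYP-D3(BJ)/def2-SVP in the gas phase is 14.0 kcal/mol above the complex of the two partners, with C3-C1 at 2.05 Å (bond order 0.55), N2-C4 at 2.05 Å (0.55).

Stay with C3-C1 and N2-C4 again: at 97% of that stretch the energy is -32.4 kcal/mol, with C3-C1 at 1.57 Å (bond order 0.95), N2-C4 at 1.55 Å (1.01). At 97% of that stretch the path is not yet at its end: the energy there lies 10.3 kcal/mol above the minimum at the product end of the path. For the step as drawn, the calculation finds a reaction energy that comes to -42.7 kcal/mol between the minima at the two ends of the path, in electronic energy at B3LYP-D3(BJ)/def2-SVP in the gas phase.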